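`F/[CH:3]=[CH:2]/[CH:1]=[CH2:5].N#Cc1cccc([CH:9]=[O:4])c1`

As drawn, a fluorine sits on C3 at one end of the diene, and C5 at the other end is a bare methylene. The aldehyde carbon C9 is bonded directly to a benzene ring, and a cyano group stands meta to it on that ring. The reaction as drawn is `F/[CH:3]=[CH:2]/[CH:1]=[CH2:5].N#Cc1cccc([CH:9]=[O:4])c1>>N#Cc1cccc([C@H:9]2[C@H:3](F)[CH:2]=[CH:1][CH2:5][O:4]2)c1`. As drawn, from left to right, this step is a hetero-Diels-Alder reaction of a diene with a heterodienophile. Two bonds form, C3-C9 and C5-O4, and a six-membered ring closes around O4. In the product C2-C1 is a double bond, while C3-C2, C1-C5 and C9-O4 are single bonds.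

The forecaster reasoned that a carbonyl group should be a poor partner for a diene unless an acid activated it. It thought the cyano group would lower the acceptor orbital of the carbonyl and help a little. The fluorine on C3 was thought to add some repulsion at the forming C3-C9 bond. The forecaster judged that these effects would set the barrier. It expected a smaller gain in reaction energy than in an all-carbon case, since the carbon-oxygen pi bond given up should be strong.

For what comes next, energies are given in electronic energy at ωB97M-V/def2-TZVP//B3LYP-D3(BJ)/def2-SVP in the gas phase and a barrier is counted from the separated molecules, unless something else is named. The exo saddle point, with its ring of six reacting atoms, comes out at a 26.7 kcal/mol barrier above the separated molecules, in electronic energy at ωB97M-V/def2-TZVP//B3LYP-D3(BJ)/def2-SVP in the gas phase. The blind forecast of 31.0 kcal/mol for the barrier in electronic energy above the separated molecules at ωB97M-V/def2-TZVP//B3LYP-D3(BJ)/def2-SVP in the gas phase came out 4.3 kcal/mol too high.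

Other kinds of energy place the same saddle point differently. Zero-point energy comes first, with a 28.5 kcal/mol barrier above the separated molecules, in electronic energy with zero-point energy at ωB97M-V/def2-TZVP//B3LYP-D3(BJ)/def2-SVP in the gas phase. The enthalpy count gives a 27.5 kcal/mol barrier above the separated molecules, in enthalpy at ωB97M-V/def2-TZVP//B3LYP-D3(BJ)/def2-SVP in the gas phase. The harmonic free energy stands at a 41.8 kcal/mol barrier above the separated molecules, in free energy (harmonic, 1 atm) at ωB97M-V/def2-TZVP//B3LYP-D3(BJ)/def2-SVP in the gas phase. With the low modes treated after Grimme, the value is a 42.7 kcal/mol barrier above the separated molecules, in free energy (low modes after Grimme, 1 atm) at ωB97M-V/def2-TZVP//B3LYP-D3(BJ)/def2-SVP in the gas phase. The standard state of a free energy for dissolved molecules is the reference concentration at which each species is taken to stand. On that reference the harmonic treatment gives a 39.9 kcal/mol barrier above the separated molecules, in free energy (harmonic, 1 M) at ωB97M-V/def2-TZVP//B3LYP-D3(BJ)/def2-SVP in the gas phase. The Grimme treatment on the same reference gives a 40.8 kcal/mol barrier above the separated molecules, in free energy (low modes after Grimme, 1 M) at ωB97M-V/def2-TZVP//B3LYP-D3(BJ)/def2-SVP in the gas phase.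

So far the count has begun at the separated molecules. The two partners also form a complex, and this minimum at the reactant end of the path is a starting point of its own. Counted from that complex, the calculation yields a 29.2 kcal/mol barrier above the complex of the two partners, in electronic energy at ωB97M-V/def2-TZVP//B3LYP-D3(BJ)/def2-SVP in the gas phase. The enthalpy from this starting point is a 28.8 kcal/mol barrier above the complex of the two partners, in enthalpy at ωB97M-V/def2-TZVP//B3LYP-D3(BJ)/def2-SVP in the gas phase. The Grimme free energy from it is a 32.9 kcal/mol barrier above the complex of the two partners, in free energy (low modes after Grimme, 1 atm) at ωB97M-V/def2-TZVP//B3LYP-D3(BJ)/def2-SVP in the gas phase.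

Now the far side of the saddle point. The path closes with a reaction energy of -19.9 kcal/mol between the minima at the two ends of the path, in electronic energy at B3LYP-D3(BJ)/def2-SVP in the gas phase. The triple-zeta single points give a reaction energy of -23.5 kcal/mol between the minima at the two ends of the path, in electronic energy at ωB97M-V/def2-TZVP//B3LYP-D3(BJ)/def2-SVP in the gas phase. The calculation finds a reaction energy of -26.0 kcal/mol between the separate, relaxed molecules of the two sides, in electronic energy at ωB97M-V/def2-TZVP//B3LYP-D3(BJ)/def2-SVP in the gas phase. The blind forecast of -17.0 kcal/mol for the reaction energy in electronic energy between the separate, relaxed molecules of the two sides at ωB97M-V/def2-TZVP//B3LYP-D3(BJ)/def2-SVP in the gas phase came out 9.0 kcal/mol too high.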